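`C[C:9](C)=[S+:4][O-:8].COC(=O)CC[C:2]#[CH:1]`

I start with the ring of five atoms in which the bonds change: C9, S4 and O8 come from `C[C:9](C)=[S+:4][O-:8]`, C2 and C1 from the alkyne `COC(=O)CC[C:2]#[CH:1]`. Drawn whole, the reaction is `C[C:9](C)=[S+:4][O-:8].COC(=O)CC[C:2]#[CH:1]>>COC(=O)CC[C:2]1=[CH:1][O:8][S:4][C:9]1(C)C`. C9 carries two methyl groups and is double-bonded to S4. S4 bears the formal plus charge, O8 the formal minus charge. C1 is the terminal alkyne carbon, and C2 carries the chain. Two bonds form, C9-C2 and O8-C1. C9-S4 drops to a single bond. C2-C1 is triple in the alkyne and double in the ring. Around the finished ring I read C2, C1, O8, S4, C9. That is my map, and I commit to it.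

Now the one change. The chain on C2 begins with a methylene carbon, and here that carbon carries a (methoxycarbonyl)methyl group. In the other alkyne, `CC(C)(C)C[C:2]#[CH:1]`, it carries a tert-butyl group. The changed group stands on no atom that gains a bond. It stands on the neighbour of C2, one bond out from the ring atoms.

What does this swap do to the barrier? What happens at C2, and what happens at the other end of the ring? Where does each member end?

I need energies now: here the level is ωB97M-V/def2-TZVP//B3LYP-D3(BJ)/def2-SVP in the gas phase, energies are told in electronic energy and a barrier is measured from the separated molecules, save where something else is named. Across the pair, going from the (methoxycarbonyl)methyl member to the tert-butyl member raises the barrier in electronic energy above the separated molecules at ωB97M-V/def2-TZVP//B3LYP-D3(BJ)/def2-SVP in the gas phase by 1.1 kcal/mol, from 24.7 kcal/mol to 25.8 kcal/mol.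

Next I look at each transition state. The bond orders are of Wiberg's kind, in the IAO basis, at B3LYP-D3(BJ)/def2-SVP. The chain with the changed group is bonded to C2. I take C9-C2 and then O8-C1, the new bond at the other alkyne carbon. Which of the two has come further? At the transition state of the (methoxycarbonyl)methyl member, C9-C2 and O8-C1 are about equally far along. I repeat the check on the other chain. C9-C2 and O8-C1 are about equally far along at the transition state of the tert-butyl member.

Now I set the two saddle points side by side. In the calculation, the two members are about the same in the C9-C2 distance, the O8-C1 distance, the share of its change in bond order that C9-C2 has made and the share of its change in bond order that O8-C1 has made, all at the transition state. Where on the path do they stand? The transition state is early in both members.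

I move on to the closed ring, where the step ends. The calculation says that the reaction energy in electronic energy between the separate, relaxed molecules of the two sides at ωB97M-V/def2-TZVP//B3LYP-D3(BJ)/def2-SVP in the gas phase for the (methoxycarbonyl)methyl member, -46.4 kcal/mol, is lower than that for the tert-butyl member, -43.4 kcal/mol.

One check remains, on the barriers from the method that built the geometries: the barrier in electronic energy above the separated molecules at B3LYP-D3(BJ)/def2-SVP in the gas phase for the tert-butyl member, 15.9 kcal/mol, is higher than that for the (methoxycarbonyl)methyl member, 14.1 kcal/mol.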